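Before any number, what do the drawn structures say? The reactant `C[n:1]1[nH][c:5](O)[c:3](N)[c:7]1=[O:9]` is a five-membered ring. N1 bears a methyl group and sits between the ring nitrogen that carries a hydrogen and the carbonyl carbon C7, whose oxygen is O9. C5 bears a hydroxyl group and is the other neighbour of that ring nitrogen. C3 bears an amino group and links C5 to C7.

The product `C[N:1]1N[C@:5]1(O)[C:3](N)=[C:7]=[O:9]` holds a three-membered ring made of N1, its neighbouring nitrogen and C5. So N1-C5 forms, and N1-C7 breaks. The chain C3, C7, O9 then hangs outside the small ring, attached at C5. With labels the step reads `C[n:1]1[nH][c:5](O)[c:3](N)[c:7]1=[O:9]>>C[N:1]1N[C@:5]1(O)[C:3](N)=[C:7]=[O:9]`. At the saddle point the reacting atoms form a ring of four atoms.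

What has to be fixed before an energy means anything? The starting point of the count, the kind of energy, the medium and the level at which the geometries were found: barriers are counted from the minimum at the reactant end of the path; unless something else is named they are given in electronic energy, in the gas phase, at B3LYP-D3(BJ)/def2-SVP.

Three questions are then open. How high is the climb at the level of the geometries? What do the two other functionals, with their own basis set, make of the same climb? And how does the product end compare in energy with the reactant end?

For the climb, the calculation gives a barrier of 86.3 kcal/mol in electronic energy above the minimum at the reactant end of the path at B3LYP-D3(BJ)/def2-SVP in the gas phase. Next, the calculation gives a barrier of 85.0 kcal/mol in electronic energy above the minimum at the reactant end of the path at M06-2X/def2-TZVP//B3LYP-D3(BJ)/def2-SVP in the gas phase. The third treatment gives a barrier of 83.4 kcal/mol in electronic energy above the minimum at the reactant end of the path at ωB97M-V/def2-TZVP//B3LYP-D3(BJ)/def2-SVP in the gas phase.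

Now the two ends of the path. At the level of the geometries the calculation gives a reaction energy of 58.0 kcal/mol in electronic energy between the minima at the two ends of the path at B3LYP-D3(BJ)/def2-SVP in the gas phase. In the same order as above, it then gives a reaction energy of 53.0 kcal/mol in electronic energy between the minima at the two ends of the path at M06-2X/def2-TZVP//B3LYP-D3(BJ)/def2-SVP in the gas phase. Then comes a reaction energy of 53.4 kcal/mol in electronic energy between the minima at the two ends of the path at ωB97M-V/def2-TZVP//B3LYP-D3(BJ)/def2-SVP in the gas phase.

By how much does the barrier move with the change of level? By the calculation, going from B3LYP-D3(BJ)/def2-SVP to M06-2X/def2-TZVP//B3LYP-D3(BJ)/def2-SVP, in electronic energy in the gas phase, lowers the barrier, counted from the minimum at the reactant end of the path, by 1.3 kcal/mol. Likewise, going from B3LYP-D3(BJ)/def2-SVP to ωB97M-V/def2-TZVP//B3LYP-D3(BJ)/def2-SVP, in electronic energy in the gas phase, lowers the barrier, counted from the minimum at the reactant end of the path, by 3.0 kcal/mol.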